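Question: what changes in each of the two reactions drawn below, and what does each barrier come to in the five kinds of energy from the electronic energy to the free energy?

The first reaction is `C/[C:7](=[N:6]\O)[C:5](=[O:2])[NH2:11]>>C[C:7]([N:6](O)[NH2:11])=[C:5]=[O:2]`. C7 is the carbon that bears a methyl group, a double bond to N6 and a single bond to C5. N6 is the nitrogen of an oxime and carries a hydroxyl group. C5 is the carbonyl carbon of a primary amide, O2 is its oxygen, and N11 is the nitrogen of its amino group. The reactant is an open chain with an oxime next to an amide.

The second reaction is `C[C@H:1]1[O:9][CH2:12][C:13]1=[O:3]>>C[C@@H:1]1[O+:3]=[C-:13]1.[O:9]=[CH2:12]`. Its reactant is a ring of four atoms, C1, O9, C12 and C13. C1 is a ring carbon with a methyl group and one hydrogen, and it is a stereocentre as drawn. O9 is the ether oxygen of the ring, bonded to C1 and C12. C12 is a methylene group between O9 and C13. C13 is the carbonyl carbon of a ketone, held in the ring by C1 and C12, and O3 is its oxygen, which stands outside the ring.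

Now the bonds of the first reaction. N11 leaves the carbonyl carbon: C5-N11 breaks. N11 arrives at the oxime nitrogen: N11-N6 forms. C7-N6 drops to a single bond, and C5-C7 rises to a double bond. The carbonyl oxygen O2 keeps its drawn double bond to C5. In the product C7, C5 and O2 make up a ketene, with C5 holding two cumulated double bonds. N6 has become a nitrogen with three single bonds: to C7, to its hydroxyl group and to N11. N11, C5, C7 and N6 lie in a row in the reactant, and the new bond joins the two ends of that row. What is there at the end is a nitrogen-nitrogen bond and the ketene; what is gone is the amide and the double bond of the oxime.

In the second reaction the ring is opened at two places: C1-O9 breaks and C12-C13 breaks. O9-C12 rises to a double bond, and these two atoms leave as formaldehyde. The ketone oxygen bonds to the carbon that has given up its ether oxygen: C1-O3 forms. This closes a ring of three atoms, C1, O3 and C13, in which O3 is drawn with a formal positive charge, C13 with a formal negative charge, and a double bond between them. The methyl group stays on C1.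

Read side by side, the drawings have several things in common. Each reaction starts from one neutral molecule with a methyl group and a carbonyl group, each has five labelled atoms, and in each the carbonyl carbon gives up one single bond while one new bond to a heteroatom is made. They also differ in many respects. The product of the first reaction is drawn free of formal charges, the ring product of the second with two. The first reaction has two nitrogen atoms among its labelled atoms, the second only carbon and oxygen. The first starts from an open chain and breaks one bond; the second starts from a ring and breaks two. On the count of molecules and on hydrogen, the second reaction's one reactant molecule ends as two molecules, the first reaction's stays one; in neither is a hydrogen among the atoms whose bonds form or break.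

What do these changes cost in the calculation? The level is ωB97M-V/def2-TZVP on geometries from B3LYP-D3(BJ)/def2-SVP in the gas phase throughout; each barrier is counted from the minimum at the reactant end of the path. Temperature 298.15 K; zero-point and thermal terms from the frequencies at B3LYP-D3(BJ)/def2-SVP. For the first reaction, in kcal/mol: 85.9 in electronic energy, 84.3 with zero-point energy, 83.8 as an enthalpy, 85.0 as a free energy (harmonic, 1 atm), 84.7 as a free energy (low modes after Grimme, 1 M). The second reaction's barrier in kcal/mol: electronic energy 87.5; with zero-point energy 83.1; enthalpy 84.0; free energy (harmonic, 1 atm) 82.1; free energy (low modes after Grimme, 1 M) 82.1.

What does the zero-point energy do to each barrier? In the calculation, adding zero-point energy moves the second reaction's barrier by -4.4 kcal/mol and the first reaction's by -1.6 kcal/mol: the second reaction's step is the lower by 2.8 kcal/mol. The next step to ask about leads from enthalpy to free energy. Here going from enthalpy to free energy (harmonic, 1 atm) moves the first reaction's barrier by +1.2 kcal/mol and the second reaction's by -1.9 kcal/mol: the first reaction's step is the higher by 3.1 kcal/mol. How do the two zero-point steps stand among other computed reactions of their kinds? Among the 5,426 computed reactions in which one molecule stays one the zero-point step has a median of -2.2 kcal/mol and its first and last tenth at -3.9 kcal/mol and -0.9 kcal/mol: the first reaction's, -1.6 kcal/mol, lies between these two tenths. Likewise, the second reaction's zero-point step, -4.4 kcal/mol, lies between the first and the last tenth of the 1,593 computed reactions in which one molecule ends as more: median -4.2 kcal/mol, first and last tenth -6.1 kcal/mol and -2.3 kcal/mol. The last kind of energy comes with another standard state. From 1 atm to 1 M neither free-energy barrier moves: in each reaction one species becomes one saddle point. Which barrier stands above the other at the two ends of the series? By the computed numbers, in electronic energy the second reaction's barrier is the higher by 1.6 kcal/mol; in free energy (low modes after Grimme, 1 M) the first reaction's is, by 2.6 kcal/mol: the order has turned round. Is the zero-point step of this pair common among such pairs? Counted over computed pairs, the zero-point step is the lower for the reaction whose molecule ends as more, as in 66 of 100 pairs of this kind.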